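At the reactant end of the path, before any bond has started to change, the two partners are separate molecules, joined by no bond. The step as drawn is `COC(=O)[C:4]#[N+:2][S-:5].c1cc([C:7]2=[CH:9]CCC2)co1>>COC(=O)[C:4]1=[N:2][S:5][C@@:7]2(c3ccoc3)CCC[C@@H:9]12`. The step drawn here, read from left to right, is a 1,3-dipolar cycloaddition of a nitrile sulfide to an alkene.

In the first partner, `COC(=O)[C:4]#[N+:2][S-:5]`, the atoms C4, N2 and S5 form a chain of three. C4 is joined to N2 by a triple bond as drawn, N2 bears a formal positive charge, and S5, at the end of the chain, bears a formal negative charge. C4 carries one further group, a methyl ester, bound through its carbonyl carbon. In the second partner, `c1cc([C:7]2=[CH:9]CCC2)co1`, the reacting atoms are C7 and C9, the two ends of the double bond of a cyclopentene ring. The two ends are substituted differently as drawn. C7 carries a furan ring, bound through a ring carbon that is not adjacent to the furan oxygen, and it has no hydrogen. C9 carries one hydrogen. Each of the two is also joined to a methylene group, and three methylene groups complete the ring.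

Two bonds form in this step. C4-C9 forms between the ester-bearing end of the chain and the hydrogen-bearing carbon of the alkene. S5-C7 forms between the sulfur end of the chain and the furan-bearing carbon. C4-N2, a triple bond in the reactant, is drawn as a double bond in the product, and C9-C7 drops to a single bond. No bond breaks as drawn, and the product `COC(=O)[C:4]1=[N:2][S:5][C@@:7]2(c3ccoc3)CCC[C@@H:9]12` carries no formal charges.

The product holds two five-membered rings that share one bond. The new ring runs from C4 through N2, S5 and C7 to C9, and C4-C9 closes it. The shared bond is C9-C7, and the three methylene groups remain in the carbocyclic ring. In the product, C4 still bears the ester group. C7 bears S5, the furan ring, C9 and a methylene group, and C9 keeps its hydrogen. Both C7 and C9 are drawn with a defined configuration.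

How far a bond has come means the share that it has made of its change in Wiberg bond order between the path's two ends; energies are electronic, at B3LYP-D3(BJ)/def2-SVP, in the gas phase, counted from the complex of the two partners. This step's barrier is 11.3 kcal/mol and its reaction energy -35.1 kcal/mol. At the saddle point C4-C9 measures 2.20 Å (bond order 0.29) and S5-C7 measures 3.09 Å (bond order 0.14). There the two forming bonds have come 23% of their way on the mean; in its class, 410 steps computed alike, the median is 27% and eight of ten lie between 22% and 32%: this step lies at the lower edge of that span, within a point of its end. Cut in two at their median reaction energy, -33.6 kcal/mol, these steps part so: the more downhill half has its saddle points at a median of 26%, the other half at 29%: in this class the bonds have come less far at the saddle points of the more downhill steps; this step is of the more downhill half. From class to class: of the 87 classes computed alike, the third whose median reaction energies are the most downhill (-107.9 kcal/mol to -31.5 kcal/mol) has its classes' saddle points at a median of 27%, the middle third 39%, the third at the uphill end (-9.5 kcal/mol to +39.7 kcal/mol) 51%; this step's class, at -33.6 kcal/mol, is of the first third; for related steps textbooks know this direction, the more downhill the earlier the saddle point, as the Hammond postulate. On a next step of this step's class allow for 5 points to either side of the class's median: eight of ten or more of its steps lie within that; less far the more downhill that next step is. On the same geometries the more reliable ωB97M-V/def2-TZVP gives this step a barrier of 15.3 kcal/mol and a reaction energy of -46.8 kcal/mol. At ωB97M-V/def2-TZVP the median reaction energy for this step's class would be about -44 kcal/mol in place of -33.6 kcal/mol.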